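`C[N:9]1[C:6](=[O:3])[C:8](=O)[C:2](Cl)=[C:1]1c1ccccc1F>>C/[N:9]=[C:1](\c1ccccc1F)[C:2](Cl)=[C:8]=O.[C-:6]#[O+:3]`

`C[N:9]1[C:6](=[O:3])[C:8](=O)[C:2](Cl)=[C:1]1c1c(F)c(F)c(F)c(F)c1F>>C/[N:9]=[C:1](\c1c(F)c(F)c(F)c(F)c1F)[C:2](Cl)=[C:8]=O.[C-:6]#[O+:3]`

The two reactions drawn here belong to one class: read from left to right, each is a loss of carbon monoxide from a pyrrole-2,3-dione to an imidoylketene.

The 2-fluorophenyl member and the pentafluorophenyl member share one ring skeleton and one set of bond changes. Each reactant is a five-membered ring of one nitrogen and four carbon atoms. N9 carries a methyl group and is bonded to the ring atoms C6 and C1. C6 is a carbonyl carbon with the oxygen O3, and it is bonded to C8, a carbonyl carbon with an oxygen of its own. C8 is bonded to C2, which carries a chlorine atom, and a double bond joins C2 to C1.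

In both members N9-C6 breaks and C6-C8 breaks, and no new bond forms between atoms that were unconnected. C6 leaves the ring with O3, and C6-O3 rises to the triple bond of carbon monoxide. In the opened chain N9-C1 rises to a double bond, C2-C1 drops to a single bond, and C8-C2 rises to a double bond. The products are carbon monoxide and an open-chain imidoylketene, in which the methyl group stays on N9 and the chlorine atom on C2, and C8 keeps its oxygen as the ketene end.

The one group that changes is the aryl ring on C1. The 2-fluorophenyl member has a single fluorine atom on the ring carbon next to the point of attachment; the pentafluorophenyl member has fluorine on all five free ring carbons. C1 is bonded to N9 and to C2, neither bond that breaks touches C1, and the aryl ring stays on C1 in the product.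

Both members' barriers are counted from the reactant at its lowest located minimum; the energies at both levels rest on the geometries optimised at B3LYP-D3(BJ)/def2-SVP; electronic energy and the gas phase hold for every barrier here; a gap is called only where it is larger than 1.0 kcal/mol.

At B3LYP-D3(BJ)/def2-SVP the calculation gives 50.2 kcal/mol for the 2-fluorophenyl member and 48.2 kcal/mol for the pentafluorophenyl member; between the two lies a gap of 2.0 kcal/mol, the pentafluorophenyl member being the lower.

At ωB97M-V/def2-TZVP, the 2-fluorophenyl member has a barrier of 47.4 kcal/mol and the pentafluorophenyl member one of 45.6 kcal/mol; the gap is 1.8 kcal/mol, and the lower barrier is the pentafluorophenyl member's.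

Set against B3LYP-D3(BJ)/def2-SVP, ωB97M-V/def2-TZVP moves the 2-fluorophenyl member's barrier by -2.8 kcal/mol and the pentafluorophenyl member's by -2.6 kcal/mol; the gap, the pentafluorophenyl member's barrier less the 2-fluorophenyl member's, goes from -2.0 kcal/mol to -1.8 kcal/mol: a move of 0.2 kcal/mol.

Taking the counted pairs of the class together, 202 pairs of 139 reactions, a barrier's move has a median size of 2.7 kcal/mol, a gap's move one of 0.5 kcal/mol, and eight of ten gaps move by no more than 1.0 kcal/mol; among the 139 pairs with a called gap at B3LYP-D3(BJ)/def2-SVP the order is the same at ωB97M-V/def2-TZVP for 118, the other way round for none and too close to call for 21; this pair is one of those counted.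

As for a further pair of this class, carry the gap over from B3LYP-D3(BJ)/def2-SVP to ωB97M-V/def2-TZVP unchanged and allow 1.0 kcal/mol, which covers eight cases of ten; a single barrier is another matter: its median move, 2.7 kcal/mol, is at least twice the gap's, 0.5 kcal/mol; the 1.0 kcal/mol comes from the spread of the gaps' moves and holds nothing of the error of either level.

Worked on this pair: a move of 0.2 kcal/mol, within the 1.0 kcal/mol that eight of ten keep; the order of the two holds, with the pentafluorophenyl member the lower at B3LYP-D3(BJ)/def2-SVP as at ωB97M-V/def2-TZVP.

How often such an estimate holds was counted on some computed cases of the class; for further cases it may hold less often.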